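`COC(C[S:5]C)OC.[CH3:7][Br:2]`

S5 is a sulfide sulfur with two carbon neighbours: a methyl group on one side and a methylene on the other. That methylene leads on to a carbon carrying one hydrogen and two methoxy groups. C7 is a methyl carbon carrying three hydrogens and Br2. The step as drawn is `COC(C[S:5]C)OC.[CH3:7][Br:2]>>COC(C[S@+:5](C)[CH3:7])OC.[Br-:2]`. The step drawn here, read from left to right, is a bimolecular alkylation of a sulfide by an alkyl halide to a sulfonium salt. S5-C7 forms and C7-Br2 breaks. On the right-hand side S5 has three carbon neighbours and a positive charge, and Br2 stands alone as bromide with a negative charge.

From these structures one would expect the lone pair of S5 to attack C7 from the side opposite Br2. The forecaster reasoned that a methyl carbon should be the easiest kind of carbon to reach. The forecaster thought that the methoxy oxygens would dampen S5 only slightly. From those two points the forecaster guessed a barrier height for this neutral pair. The forecaster reasoned that neutral partners giving an ion pair would make the step uphill in electronic energy. That should push the transition state toward the product side and make it late. The forecaster expected C7-Br2 to change before S5-C7. The new bond would complete only as the bromide departs. The forecaster pictured a single concerted stage with no intermediate.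

Now the calculation. What follows is electronic energy at B3LYP-D3(BJ)/ma-def2-SVP (with p functions on hydrogen) in a conductor-like polarizable continuum model of acetonitrile wherever nothing else is named, with each barrier counted from the complex of the two partners; the geometries were optimised in that medium too. The bond orders are of Wiberg's kind, in the IAO basis.

The two bonds to watch are S5-C7 and C7-Br2. 2% into the stretch of the path in which the bonds change, the electronic energy at B3LYP-D3(BJ)/ma-def2-SVP (with p functions on hydrogen) in a conductor-like polarizable continuum model of acetonitrile stands at 3.5 kcal/mol above the complex of the two partners; S5-C7 is 2.90 Å long (bond order 0.06), C7-Br2 is 2.02 Å long (0.93).

Where does the transition state lie? The transition state comes at 47% of the stretch of the path in which the bonds change. The blind forecast that the transition state would be late does not hold: judged by how far the bond changes have come at the transition state, 46% on average (under 40% early, over 60% late), the transition state is central; the per cent of the stretch says where it lies on the way, which is another measure.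

How high is the barrier? The calculation gives a barrier of 18.5 kcal/mol in electronic energy above the complex of the two partners at ωB97M-V/def2-TZVP//B3LYP-D3(BJ)/ma-def2-SVP (with p functions on hydrogen) in a conductor-like polarizable continuum model of acetonitrile. On the path itself the climb comes out as a barrier of 13.1 kcal/mol in electronic energy above the complex of the two partners at B3LYP-D3(BJ)/ma-def2-SVP (with p functions on hydrogen) in a conductor-like polarizable continuum model of acetonitrile. The blind forecast of 23.0 kcal/mol for the barrier in electronic energy above the complex of the two partners at B3LYP-D3(BJ)/ma-def2-SVP (with p functions on hydrogen) in a conductor-like polarizable continuum model of acetonitrile was 9.9 kcal/mol too high. On the shape of the path, the blind forecast that the path would run in one stage holds: the path runs in one stage.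

Do the two bonds change together or one after the other? C7-Br2 reaches half of its change at 47% of the stretch of the path in which the bonds change, and S5-C7 reaches half of its change at 54% of that stretch. The blind forecast that C7-Br2 would change before S5-C7 along the path has the numbers leaning in its favour: they put C7-Br2 ahead, though not by enough on every measure for a firm call.

Past the saddle point, look at S5-C7 and C7-Br2 again. 73% into the stretch of the path in which the bonds change, the electronic energy at B3LYP-D3(BJ)/ma-def2-SVP (with p functions on hydrogen) in a conductor-like polarizable continuum model of acetonitrile stands at 7.2 kcal/mol above the complex of the two partners; S5-C7 is 2.16 Å long (bond order 0.73), C7-Br2 is 2.70 Å long (0.20). At 73% of that stretch the path is not yet at its end: the energy there lies 15.8 kcal/mol above the minimum at the product end of the path. The calculation puts the step at a reaction energy of -8.6 kcal/mol in electronic energy between the minima at the two ends of the path at B3LYP-D3(BJ)/ma-def2-SVP (with p functions on hydrogen) in a conductor-like polarizable continuum model of acetonitrile. The forecaster's guess that the step would be uphill does not hold at this level.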